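On the imine side of `c1cc(/[N:1]=[CH:9]/c2n(-c3ccc(cc3)C(F)(F)F)ccc2)ccc1F.[OH:11][C:6]([C@H]1[N:3](CCC1)[C:5]1=[CH:2]COCC1)=O>>C1/[N+:3](=[C:5]2/[C@@H:2]([C@H:9](c3n(ccc3)-c3ccc(cc3)C(F)(F)F)[NH:1]c3ccc(F)cc3)COCC2)[C@H]([C:6]([O-:11])=O)CC1`, C9 bears a hydrogen and a pyrrole ring, joined through the ring carbon next to the pyrrole nitrogen. That nitrogen carries a phenyl ring with a trifluoromethyl group, and N1 bears a fluorophenyl ring. The pyranone proline enamine joins a proline ring to a six-membered ring that holds one oxygen. N3 is the proline nitrogen, C5 and C2 share the enamine double bond, and the carboxylic acid, with C6, O11 and H11, sits on the ring carbon next to N3. The change drawn is an addition of a proline enamine to an imine. Between the two sides C9-C2 forms, N1-H11 forms and H11-O11 breaks, while C5-C2 becomes a single bond, N3-C5 becomes a double bond and N1-C9 becomes a single bond. The product as drawn carries a positive charge on N3 and a negative charge on O11.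

The forecaster reasoned that donation from the pyrrole into C9 would raise the intrinsic barrier. The forecaster argued that the attraction between acid and imine and the contact between the large aromatic groups would offset that rise, since a count from the separate molecules would carry no entropy penalty. It expected the transition state to lie above the separated molecules. The forecaster judged that trading a carbon-nitrogen pi bond for a carbon-carbon sigma bond would be favourable. Charge separation should be costly, but the forecaster reasoned that a contact between the new N1-H11 group and the carboxylate would recover much of that cost. It expected the step to release energy overall.

In what follows, barriers start from the isolated molecules, in gas-phase electronic energy, unless said otherwise. OrbMol v2 (a neural network potential) provided both energies and geometries. The step has an 11.2 kcal/mol barrier above the isolated molecules, in electronic energy. The blind forecast of 3.0 kcal/mol for the barrier in electronic energy above the isolated molecules came out 8.2 kcal/mol too low. The path started from one starting conformer.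

In the treatment of low modes after Grimme, the entropy of each vibration lies between that of a harmonic oscillator and that of a free rotor, closer to the rotor the softer the vibration, while zero-point energy and enthalpy stay harmonic. On the scale of free energy (1 atm, 298 K, Grimme's treatment of low modes), the barrier from the isolated molecules stands 17.6 kcal/mol higher than in electronic energy. The saddle point then stands at a 28.8 kcal/mol barrier above the separate molecules, in free energy.

How far apart do the two possible zeros lie? The electronic barrier is 15.7 kcal/mol higher from the complex of both partners than from the isolated molecules. The same saddle point carries a 26.9 kcal/mol barrier above the complex of both partners, in electronic energy. Its free-energy counterpart is a 28.3 kcal/mol barrier above the partners' complex, in free energy.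

The reaction shows a reaction energy that comes to 8.3 kcal/mol between the two end minima (counted from the reactants' complex, not from the separate molecules), in electronic energy. It also has a reaction energy that comes to -7.4 kcal/mol between the isolated, relaxed molecules of the two sides, in electronic energy. The blind guess of -13.0 kcal/mol for the reaction energy in electronic energy between the isolated, relaxed molecules of the two sides proved 5.6 kcal/mol too low. The potential was trained to match ωB97M-V/def2-TZVPD. The energy of the saddle point was lowered by three tenths of a kcal/mol, a shift fitted to DFT on similar steps.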